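`COC(=O)C[C:9]#[N+:3][S-:4].c1coc([C:1]#[CH:8])c1>>COC(=O)C[c:9]1[n:3][s:4][cH:8][c:1]1-c1ccco1`

`COC(=O)C[C:9]#[N+:3][S-:4].FC(F)(F)[C:1]#[CH:8]>>COC(=O)C[c:9]1[n:3][s:4][cH:8][c:1]1C(F)(F)F`

The pair shown is made of two reactions of a single class: from left to right as drawn, a 1,3-dipolar cycloaddition of a nitrile sulfide to an alkyne each time.

Both reactions start from the same nitrile sulfide, `COC(=O)C[C:9]#[N+:3][S-:4]`, in which C9 carries a methylene group bearing the methyl ester and is triple-bonded to N3, with the positive formal charge on N3 and the negative one on S4. Its partner on the left-hand side is a terminal alkyne with its triple bond between C1 and C8: `[CH:8]#[C:1]c1ccco1` in the 2-furyl member and `[CH:8]#[C:1]C(F)(F)F` in the trifluoromethyl member. The right-hand side of each reaction is one molecule with a five-membered ring made up of C9, N3, S4, C8 and C1: `COC(=O)C[c:9]1[n:3][s:4][cH:8][c:1]1-c1ccco1` in the 2-furyl member and `COC(=O)C[c:9]1[n:3][s:4][cH:8][c:1]1C(F)(F)F` in the trifluoromethyl member. In both members the right-hand side has two bonds that the left-hand side lacks, the new bonds C9-C1 and S4-C8. No bond between labelled atoms is gone: C9-N3 and C1-C8, triple on the left-hand side, are ring bonds on the right-hand side. The one group that is changed is the substituent on C1, a 2-furyl group in one member and a trifluoromethyl group in the other. On the left-hand side it stands on C1, an atom of the alkyne triple bond. On the right-hand side it stands on that same atom, now a ring atom bonded to C9 and C8, so the changed group sits directly on an atom whose bonds change.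

Only the medium changes; the reaction energies stay electronic and at B3LYP-D3(BJ)/def2-SVP; one definition serves both members: right-hand side less left-hand side, taken between the separate, relaxed molecules of the two sides; the structures of reactants and products were optimised once, in the gas phase, and both media use them; which member has the lower, that is the more negative, reaction energy is said only for differences above 1.0 kcal/mol.

In the gas phase, -85.7 kcal/mol is computed as the reaction energy of the 2-furyl member, -90.5 kcal/mol as that of the trifluoromethyl member, so that the trifluoromethyl member lies 4.8 kcal/mol lower.

In a conductor-like polarizable continuum model of toluene the reaction energy of the 2-furyl member is -83.1 kcal/mol and that of the trifluoromethyl member -88.1 kcal/mol: the trifluoromethyl member is lower in reaction energy by 5.0 kcal/mol.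

The difference, the trifluoromethyl member's reaction energy less the 2-furyl member's, is what a formal exchange would cost or give: the trifluoromethyl member's reaction forwards together with the 2-furyl member's backwards.

The 2-furyl member's reaction energy shifts by +2.6 kcal/mol between the gas phase and the conductor-like model of toluene; the trifluoromethyl member's shifts by +2.4 kcal/mol: the difference goes from -4.8 kcal/mol to -5.0 kcal/mol, a change of 0.2 kcal/mol.

The count for this class covers 363 pairs built from 281 reactions: 0.2 kcal/mol is the median size of a difference's change, 1.8 kcal/mol that of a reaction energy's shift; in eight pairs out of ten the change is 0.6 kcal/mol or less; a lower member is named in the gas phase in 186 pairs; in the conductor-like model of toluene that member stays lower in 176, gives way in none, and the call is too close in 10; this pair was itself counted.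

On a further pair from this class, no correction is applied: the difference in the gas phase is taken over in the conductor-like model of toluene, and eight times out of ten that misses by 0.6 kcal/mol or less; the ranking is kept in 176 of 186 ranked pairs; one reaction energy alone shifts by 1.8 kcal/mol in the median, at least double the 0.2 kcal/mol of a difference; agreement between the two settings is counted; the accuracy of the continuum model is a separate matter.

Held against that rule, this pair's difference changes by 0.2 kcal/mol, within the rule's 0.6 kcal/mol; the ranking is the same both times: the trifluoromethyl member lies lower in the gas phase and in the conductor-like model of toluene.

How often such an estimate holds was counted on some computed cases of the class; for further cases it may hold less often.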